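`CC[c:4]1o[cH:8][cH:7][cH:3]1.C[N:9]=[O:1]`

Six atoms carry all the change in this step, and at the saddle point they close into a ring: O1, N9, C8, C7, C3 and C4. Four of them come from the furan `CCc1ccco1`, written with labels as `CC[c:4]1o[cH:8][cH:7][cH:3]1`. C4 is the ring carbon that bears the ethyl group, C8 is the ring carbon on the other side of the ring oxygen, and C3 and C7 lie between them. The remaining two atoms are the nitrogen and oxygen of `C[N:9]=[O:1]`, whose N9 carries a methyl group.

Reading the product `CC[C@:4]12O[C@H:8]([CH:7]=[CH:3]1)[N:9](C)[O:1]2` against the starting materials shows what has to happen. C8-N9 forms and C4-O1 forms, so the furan oxygen ends up as a bridge between C4 and C8. C8-C7 drops to a single bond, C3-C4 drops to a single bond, and C7-C3 rises to a double bond. N9-O1 drops to a single bond. The approach found in the calculation is the endo one.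

The saddle point and the minima on both sides were optimised at B3LYP-D3(BJ)/def2-SVP; the other levels are single points on those structures. How high is the barrier at the level of the geometries, and what does each further level make of it? How is the energy of the product placed against the two starting molecules?

A word on bookkeeping: barriers are counted from the separated molecules; unless something else is named they are given in electronic energy, in the gas phase, at B3LYP-D3(BJ)/def2-SVP. For the climb to the saddle point, on the geometries optimised at B3LYP-D3(BJ)/def2-SVP, the saddle point's and those of the minima on both sides, the barrier in electronic energy above the separated molecules in the gas phase comes to 11.1 kcal/mol at B3LYP-D3(BJ)/def2-SVP, 16.5 kcal/mol at B3LYP/6-31G(d) and 15.4 kcal/mol at M06-2X/6-311+G(d,p).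

Now the energy of the whole step, in the same order of levels. The optimised structures yield a -6.0 kcal/mol reaction energy in electronic energy between the separate, relaxed molecules of the two sides at B3LYP-D3(BJ)/def2-SVP in the gas phase. Next comes a -1.2 kcal/mol reaction energy in electronic energy between the separate, relaxed molecules of the two sides at B3LYP/6-31G(d)//B3LYP-D3(BJ)/def2-SVP in the gas phase. The third value is a -9.6 kcal/mol reaction energy in electronic energy between the separate, relaxed molecules of the two sides at M06-2X/6-311+G(d,p)//B3LYP-D3(BJ)/def2-SVP in the gas phase.

That leaves the shifts of the barrier against the level of the geometries. In electronic energy in the gas phase, the change from B3LYP-D3(BJ)/def2-SVP to B3LYP/6-31G(d)//B3LYP-D3(BJ)/def2-SVP raises the barrier, counted from the separated molecules, by 5.4 kcal/mol. In electronic energy in the gas phase, the change from B3LYP-D3(BJ)/def2-SVP to M06-2X/6-311+G(d,p)//B3LYP-D3(BJ)/def2-SVP raises the barrier, counted from the separated molecules, by 4.3 kcal/mol.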